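`COC[C@@H:1]1[CH:3]=[CH:6][CH2:9][O:2][S@:5]1=O>>COC/[CH:1]=[CH:3]/[CH:6]=[CH2:9].O=[S:5]=[O:2]`

`N#Cc1ccc([C@@H:1]2[CH:3]=[CH:6][CH2:9][O:2][S@:5]2=O)cc1>>N#Cc1ccc(/[CH:1]=[CH:3]/[CH:6]=[CH2:9])cc1.O=[S:5]=[O:2]`

Read from left to right, both reactions drawn here are of one class: each is a retro-hetero-Diels-Alder loss of sulfur dioxide from a sultine to a diene.

Both reactions start from the same six-membered ring, which runs through C1, C3, C6, C9, O2 and S5 and closes back on C1. C3 and C6 share the ring's carbon-carbon double bond, C9 is a methylene carbon between C6 and O2, and S5 is a sulfur atom bonded to C1 and O2 that also bears an exocyclic oxygen. In the methoxymethyl member and the 4-cyanophenyl member alike, C1-S5 breaks and C9-O2 breaks in the same step, so the ring opens into two fragments. Along the carbon chain, C3-C6 drops to a single bond, and C1-C3 and C6-C9 each rise to a double bond. O2-S5 rises to a double bond as well. The one group that is changed sits on C1, one of the two carbons whose bond to a ring heteroatom breaks. In the methoxymethyl member, C1 carries a methylene group whose oxygen bears a methyl group. In the 4-cyanophenyl member, C1 carries a benzene ring directly, with a cyano group at the ring position opposite the point of attachment. Each reaction gives sulfur dioxide, made up of S5, O2 and the exocyclic oxygen, and an open-chain diene running from C1 through C3 and C6 to the terminal methylene C9, with the changed group on C1 and the chain drawn trans across C1-C3.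

Electronic energy and the gas phase hold for every barrier here; at 1.0 kcal/mol or less a gap counts as too close to call; both levels are asked on one set of geometries, optimised at B3LYP-D3(BJ)/def2-SVP; the two barriers have one kind of zero: the reactant at its lowest located minimum. The barriers at B3LYP-D3(BJ)/def2-SVP are 20.7 kcal/mol for the methoxymethyl member and 17.4 kcal/mol for the 4-cyanophenyl member; between the two lies a gap of 3.3 kcal/mol, the 4-cyanophenyl member being the lower. At B3LYP-D3(BJ)/def2-TZVP, the methoxymethyl member has a barrier of 15.8 kcal/mol and the 4-cyanophenyl member one of 14.1 kcal/mol; between the two lies a gap of 1.7 kcal/mol, the 4-cyanophenyl member being the lower. The barriers move by -4.9 kcal/mol for the methoxymethyl member and by -3.3 kcal/mol for the 4-cyanophenyl member between B3LYP-D3(BJ)/def2-SVP and B3LYP-D3(BJ)/def2-TZVP; taken as the 4-cyanophenyl member's barrier less the methoxymethyl member's, the gap is -3.3 kcal/mol at B3LYP-D3(BJ)/def2-SVP and -1.7 kcal/mol at B3LYP-D3(BJ)/def2-TZVP, a move of 1.6 kcal/mol. Among 240 counted pairs that 221 reactions of the class form, a barrier's move has a median size of 4.4 kcal/mol, a gap's move one of 0.3 kcal/mol, and eight of ten gaps move by no more than 1.0 kcal/mol; of the 117 pairs whose gap is called at B3LYP-D3(BJ)/def2-SVP, the order is kept at B3LYP-D3(BJ)/def2-TZVP by 105, turned round by none and too close to call for 12; this pair is one of those counted. Should a further pair of this class come up, the gap at B3LYP-D3(BJ)/def2-SVP stands for the gap at B3LYP-D3(BJ)/def2-TZVP, give or take 1.0 kcal/mol in eight cases of ten; against a gap's 0.3 kcal/mol, a barrier's own median move is 4.4 kcal/mol: twice as much or more; these numbers leave aside how near either level comes to the truth. Here the gap moves by 1.6 kcal/mol and so lies beyond the 1.0 kcal/mol that eight of ten keep; and the order stands: the lower barrier is the 4-cyanophenyl member's at B3LYP-D3(BJ)/def2-SVP and at B3LYP-D3(BJ)/def2-TZVP.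

How often such an estimate holds was counted on some computed cases of the class; for further cases it may hold less often.

On the same geometries the more reliable ωB97M-V/def2-TZVP gives barriers of 25.9 kcal/mol for the methoxymethyl member and 25.6 kcal/mol for the 4-cyanophenyl member. By those values the two barriers are too close to rank.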